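The bonds to sort out stand in this drawing: `[CH:2](=[CH:7]\c1cccc(Cl)c1Cl)/C(NCc1ccc(F)cc1)=O.[CH:9]1=[CH:8]C[CH:6]=[CH:4]1>>[CH:4]1=[CH:9][C@H:8]2C[C@@H:6]1[C@H:7](c1cccc(c1Cl)Cl)[C@H:2]2C(=O)NCc1ccc(cc1)F`. C7-C6 and C2-C8 form. C2-C7, C6-C4 and C9-C8 each drop to a single bond, and C4-C9 becomes a double bond.

Now look at what hangs on those atoms. C2 carries the amide carbonyl, and the amide nitrogen carries the fluorobenzyl group. C7 carries the dichlorophenyl ring, and one of its chlorines sits on the ring carbon next to the one bonded to C7. C6, C4, C9 and C8 each carry one hydrogen, and C6 and C8 are tied to each other through the methylene carbon of the ring. So the two ends of the alkene differ, and the cyclopentadiene carries hydrogen alone.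

The reaction is a Diels-Alder reaction.

Before I would plan anything around this step, I want some answers. Do the two new bonds look alike at the saddle point, given the different groups on C2 and C7? How much double-bond character do the old double bonds keep there? Does charge pass from one molecule to the other, and in which direction? How high is the step, and where does it finish?

One note on the numbers ahead: GFN2-xTB gave the Wiberg bond orders and the charges. The origin of the structures and energies is OrbMol v2, which is a neural network potential. The potential imitates ωB97M-V/def2-TZVPD. Geometries and energies both include a correction from a small network taught on related steps at the potential's target DFT level.

Take the two new bonds. In the calculation, C2-C8 at the saddle point, 2.24 Å, is longer than C7-C6, 2.15 Å. For comparison, the product has a C7-C6 distance of 1.57 Å at the product end of the path and a C2-C8 distance of 1.57 Å at the product end.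

How do the same two bonds read as bond orders? The transition state has a bond order of 0.34 for C7-C6 in the transition state and a bond order of 0.31 for C2-C8.

Next come the bonds that were drawn in the reactants. On the alkene side, the computed structure has a bond order of 1.43 for C2-C7 at the transition state. In the cyclopentadiene part, the same structure has a bond order of 1.45 for C6-C4, a bond order of 1.41 for C4-C9 and a bond order of 1.46 for C9-C8.

What about charge between the two molecules? Here the cyclopentadiene has given up electron density at the transition state, and the substrate has taken up electron density at the saddle point.

That leaves the energy, which is what I would look at when choosing conditions.

For the energies that come next, the scale is gas-phase electronic energy, from the complex of both partners.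

How high is the step? The calculation yields a barrier of 19.9 kcal/mol. And where does it finish? The computed balance of the step is a -19.3 kcal/mol reaction energy from the first minimum to the last. One conformer and arrangement of the partners was followed, and a lower one may exist. The carbonyl group on the alkene lies under the diene (endo), and the other approach is not told here.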